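`Fc1cc(F)cc(/[CH:5]=[CH:4]/[O:1][CH2:3][CH:7]=[CH2:2])c1`

Two bonds carry this reaction: C5-C2 forms and O1-C3 breaks. The reactant is `Fc1cc(F)cc(/[CH:5]=[CH:4]/[O:1][CH2:3][CH:7]=[CH2:2])c1`, an allyl ether of an enol whose carbon C5 bears the difluorophenyl ring. The product is `Fc1cc(F)cc([C@H:5]([CH2:2][CH:7]=[CH2:3])[CH:4]=[O:1])c1`, an aldehyde in which C5 holds the allyl group.

What else has to shift in the drawing? C4-O1 rises to a double bond, and so does C3-C7. C5-C4 drops to a single bond, and C7-C2 drops to a single bond as well. The chain O1, C3, C7, C2 hangs on C4, and C4 is joined to C5, so linking C5 to C2 closes a cycle through all the labelled atoms. In the calculation the reacting atoms form a ring of six atoms at the transition state, in a boat shape.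

Three things are open. Where do the atoms stand, and what is the energy, at the two ends of the stretch in which the bonds change? How high is the barrier? And do C5-C2 and O1-C3 change as a pair, or one and then the other?

Two conventions are needed for the walk along the path. On energies: unless something else is named, an energy here is an electronic energy at B3LYP-D3(BJ)/def2-SVP in the gas phase, and a barrier is counted from the minimum at the reactant end of the path. On bonds: by bond order is meant the Wiberg bond order in the IAO basis, by charge the IAO charge.

Start at the reactant end, with an eye on the gap between C5 and C2 and on the ether bond from O1 to C3. The computed path shows that at 3% of the stretch of the path in which the bonds change the electronic energy at B3LYP-D3(BJ)/def2-SVP in the gas phase is 17.0 kcal/mol above the minimum at the reactant end of the path, with C5-C2 at 2.73 Å (bond order 0.03), O1-C3 at 1.53 Å (0.84).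

How high does the energy go between the two ends? For the top of the path the calculation gives a barrier of 29.7 kcal/mol in electronic energy above the minimum at the reactant end of the path at B3LYP-D3(BJ)/def2-SVP in the gas phase. A single-point energy on the same geometries yields a barrier of 35.9 kcal/mol in electronic energy above the minimum at the reactant end of the path at ωB97M-V/def2-TZVP//B3LYP-D3(BJ)/def2-SVP in the gas phase.

Now go to the product end and look at the same two contacts again: the carbon-carbon link that the aldehyde needs, and the distance between the oxygen and the methylene carbon it once held. There, at 98% of the stretch of the path in which the bonds change the electronic energy at B3LYP-D3(BJ)/def2-SVP in the gas phase is 3.5 kcal/mol above the minimum at the reactant end of the path, with C5-C2 at 1.66 Å (bond order 0.90), O1-C3 at 2.57 Å (0.02).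

The remaining question is the sequence of the two events within this one passage through the six-membered ring. Does the ether bond let go while the carbon-carbon bond closes, or is one of them the opener? Followed through the computed bond orders, along the path O1-C3 changes before C5-C2.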